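`Clc1ccccc1[N:9]=[N+:4]=[N-:5].C/[CH:2]=[CH:8]\[N+](=O)[O-]`

N9-C2 and N5-C8 are the two bonds that have to be made in `Clc1ccccc1[N:9]=[N+:4]=[N-:5].C/[CH:2]=[CH:8]\[N+](=O)[O-]>>C[C@@H:2]1[N:9](c2ccccc2Cl)[N:4]=[N:5][C@@H:8]1[N+](=O)[O-]`. Take nothing here on trust, the labels included. In `Clc1ccccc1[N:9]=[N+:4]=[N-:5]`, N9 is the nitrogen bonded to the benzene ring, N4 is the central nitrogen with its formal positive charge, and N5 is the terminal nitrogen with its formal negative charge. The ring carries a chlorine on the carbon next to the one bonded to N9. In `C/[CH:2]=[CH:8]\[N+](=O)[O-]`, C2 bears the methyl group, C8 bears the nitro group, and a double bond joins the two. C2-C8 drops to a single bond, and so does N4-N9. So the methyl-bearing carbon C2 ends up on N9, and the nitro-bearing carbon C8 ends up on N5. The product `C[C@H]1[C@@H]([N+](=O)[O-])N=NN1c1ccccc1Cl` holds a five-membered ring of three nitrogens and two carbons, with the chlorophenyl group on one ring nitrogen and the methyl and nitro groups on the two ring carbons.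

The step drawn here, read from left to right, is a 1,3-dipolar cycloaddition of an azide to an alkene.

All of that can be read off the drawing. Distances and energies belong to the calculation alone, and its terms come now. What follows is electronic energy at B3LYP-D3(BJ)/def2-SVP in the gas phase, with each barrier counted from the complex of the two partners, wherever nothing else is named. The bond orders are of Wiberg's kind, in the IAO basis.

Now the path itself, taken from the reactant end. The path runs in one stage. Where on that path does the transition state lie? 47% of the stretch of the path in which the bonds change lies before the transition state. How long are N9-C2 and N5-C8 at that spot, and what bond orders do they carry? 47% into the stretch of the path in which the bonds change, the electronic energy at B3LYP-D3(BJ)/def2-SVP in the gas phase stands at 19.3 kcal/mol above the complex of the two partners; N9-C2 is 2.07 Å long (bond order 0.37), N5-C8 is 2.13 Å long (0.36).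

And how high is that spot? The climb comes out as a 19.3 kcal/mol barrier at B3LYP-D3(BJ)/def2-SVP in the gas phase, in electronic energy, above the complex of the two partners. Beside it stands a 21.9 kcal/mol barrier at ωB97M-V/def2-TZVP//B3LYP-D3(BJ)/def2-SVP in the gas phase, in electronic energy, above the complex of the two partners. How far have the two forming bonds changed by then? The two forming bonds have made 38% of their change in bond order at the transition state, on average: by that measure (under 40% early, over 60% late) it is early; where it lies on the way, in per cent of the stretch, is another measure.

What do N9-C2 and N5-C8 look like on the far side of the saddle point? 75% into the stretch of the path in which the bonds change, the electronic energy at B3LYP-D3(BJ)/def2-SVP in the gas phase stands at 8.9 kcal/mol above the complex of the two partners; N9-C2 is 1.77 Å long (bond order 0.71), N5-C8 is 1.82 Å long (0.72). Careful here: the point at 75% of that stretch is not the path's end: its energy stands 23.8 kcal/mol above the minimum at the product end of the path. The calculation gives a reaction energy of -14.9 kcal/mol at B3LYP-D3(BJ)/def2-SVP in the gas phase, in electronic energy, between the minima at the two ends of the path.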